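`C[C@:4]1([CH:2]=O)[CH:6]=[CH:7][CH:8]=[C:3]1[N+](=O)[O-]`

Question: how high is the barrier of the step below, and what does that one word stand for? In the reactant, C4 is the saturated ring carbon and carries a methyl group and the formyl carbon C2. Its ring neighbour C3 is part of the diene and carries the nitro group. The step as drawn is `C[C@:4]1([CH:2]=O)[CH:6]=[CH:7][CH:8]=[C:3]1[N+](=O)[O-]>>C[C:4]1=[CH:6][CH:7]=[CH:8][C@@:3]1([N+](=O)[O-])[CH:2]=O`. C2-C4 breaks and C2-C3 forms in the same step. Around the ring, C4-C6 and C8-C7 rise to double bonds, while C3-C8 and C7-C6 drop to single bonds. As drawn, from left to right, this step is a [1,5]-sigmatropic shift of an acyl group around a cyclopentadiene ring.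

From the structures one would expect the formyl carbon to move with some ease, because its carbon-oxygen pi system could overlap with the ring pi system in the transition structure. The forecaster reasoned that the nitro group on C3 should raise the barrier somewhat, because it would hinder the incoming formyl group and draw electron density from that ring terminus. The forecaster judged that the product should lie above the reactant. The nitro group was expected to lose its conjugation with the diene once C3 is saturated. The forecaster thought that nitro and formyl groups on one saturated carbon would be unfavorable, and it reasoned that the methyl group on the diene would compensate only in part. The forecaster argued that this energy cost should lift the barrier as well.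

Unless something else is named, an energy here is an electronic energy at ωB97M-V/def2-TZVP on geometries from B3LYP-D3(BJ)/def2-SVP in the gas phase, and a barrier is counted from the reactant at its lowest located minimum. The saddle point of this step stands at a barrier of 17.5 kcal/mol in electronic energy above the reactant at its lowest located minimum at ωB97M-V/def2-TZVP//B3LYP-D3(BJ)/def2-SVP in the gas phase. The blind forecast of 24.0 kcal/mol for the barrier in electronic energy above the reactant at its lowest located minimum at ωB97M-V/def2-TZVP//B3LYP-D3(BJ)/def2-SVP in the gas phase was 6.5 kcal/mol too high.

That figure is one of several. Zero-point energy comes first, with a barrier of 16.6 kcal/mol in electronic energy with zero-point energy above the reactant at its lowest located minimum at ωB97M-V/def2-TZVP//B3LYP-D3(BJ)/def2-SVP in the gas phase. The enthalpy of activation is the enthalpy difference between the saddle point and the reactant, which includes zero-point energy, thermal energy and the pressure-volume term. Next stands a barrier of 16.2 kcal/mol in enthalpy above the reactant at its lowest located minimum at ωB97M-V/def2-TZVP//B3LYP-D3(BJ)/def2-SVP in the gas phase. Free energy follows, with a barrier of 17.3 kcal/mol in free energy (harmonic, 1 atm) above the reactant at its lowest located minimum at ωB97M-V/def2-TZVP//B3LYP-D3(BJ)/def2-SVP in the gas phase. A different treatment of the low modes brings a barrier of 17.1 kcal/mol in free energy (low modes after Grimme, 1 atm) above the reactant at its lowest located minimum at ωB97M-V/def2-TZVP//B3LYP-D3(BJ)/def2-SVP in the gas phase.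

Turning to the level of theory, keeping the structures of the saddle point and of the minima on both sides as B3LYP-D3(BJ)/def2-SVP gave them, the barrier in electronic energy above the reactant at its lowest located minimum in the gas phase is 16.8 kcal/mol at B3LYP-D3(BJ)/def2-SVP, 17.1 kcal/mol at B3LYP-D3(BJ)/6-31G(d), 15.9 kcal/mol at M06-2X/def2-TZVP, 18.5 kcal/mol at ωB97X-D/def2-SVP and 17.5 kcal/mol at ωB97M-V/def2-TZVP.

Continuum solvent comes last: going from the gas phase to the SMD (solvation model based on density) continuum model of toluene at B3LYP-D3(BJ)/def2-SVP, in electronic energy, moves the barrier, counted from the reactant at its lowest located minimum, by 0.8 kcal/mol, which counts as about the same. For the other solvent, going from the gas phase to the SMD (solvation model based on density) continuum model of acetonitrile at B3LYP-D3(BJ)/def2-SVP, in electronic energy, raises the barrier, counted from the reactant at its lowest located minimum, by 1.4 kcal/mol.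

The step ends with a reaction energy in electronic energy between the minima at the two ends of the path at ωB97M-V/def2-TZVP//B3LYP-D3(BJ)/def2-SVP in the gas phase that comes to 3.0 kcal/mol. For the end of the step, the blind forecast of 7.0 kcal/mol for the reaction energy in electronic energy between the separate, relaxed molecules of the two sides at ωB97M-V/def2-TZVP//B3LYP-D3(BJ)/def2-SVP in the gas phase was 4.0 kcal/mol too high.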